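Start with what is drawn, class: `C[CH2:9][OH:3].N#Cc1cccc([CH:5]=[O:8])c1>>C[CH:9]=[O:3].N#Cc1cccc([CH2:5][OH:8])c1`. What sits on the reacting atoms? On the left, C9 carries a methyl group, the hydrogen H9 and the oxygen O3, and O3 carries H3. In the partner, C5 is the aldehyde carbon, double-bonded to O8, and it stands on a benzene ring with a cyano group at the meta position. Which bonds must change? H9-C9 and O3-H3 break, H9-C5 and H3-O8 form. C9-O3 rises to a double bond, and C5-O8 drops to a single bond.

The step drawn here, read from left to right, is an uncatalysed transfer of two hydrogens from an alcohol to a carbonyl group.

Now two questions for you. How high is the barrier, and how far does that number differ from level to level? The saddle point and the minima on both sides were optimised at B3LYP-D3(BJ)/def2-SVP, and every other level is a single point on those geometries. Unless something else is named, barriers are counted from the separated molecules and given in electronic energy, in the gas phase, at B3LYP-D3(BJ)/def2-SVP.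

So what do you get at the level of the geometry? You get a barrier that comes to 19.9 kcal/mol above the separated molecules, in electronic energy at B3LYP-D3(BJ)/def2-SVP in the gas phase. Take those structures to the next level and the calculation has a barrier that comes to 26.3 kcal/mol above the separated molecules, in electronic energy at M06-2X/6-31G(d)//B3LYP-D3(BJ)/def2-SVP in the gas phase. Alongside it stands a barrier that comes to 26.7 kcal/mol above the separated molecules, in electronic energy at M06-2X/def2-TZVP//B3LYP-D3(BJ)/def2-SVP in the gas phase. Now turn to another name, and you find a barrier that comes to 17.4 kcal/mol above the separated molecules, in electronic energy at PBE0-D3(BJ)/def2-SVP//B3LYP-D3(BJ)/def2-SVP in the gas phase. The list closes with a barrier that comes to 23.5 kcal/mol above the separated molecules, in electronic energy at ωB97X-D/def2-SVP//B3LYP-D3(BJ)/def2-SVP in the gas phase.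

What about the two sides of the reaction? Begin again with the level of the geometry, which yields a reaction energy that comes to 1.9 kcal/mol between the separate, relaxed molecules of the two sides, in electronic energy at B3LYP-D3(BJ)/def2-SVP in the gas phase. Next you read a reaction energy that comes to 1.7 kcal/mol between the separate, relaxed molecules of the two sides, in electronic energy at M06-2X/6-31G(d)//B3LYP-D3(BJ)/def2-SVP in the gas phase. Beside that stands a reaction energy that comes to 1.0 kcal/mol between the separate, relaxed molecules of the two sides, in electronic energy at M06-2X/def2-TZVP//B3LYP-D3(BJ)/def2-SVP in the gas phase. Then comes a reaction energy that comes to 1.3 kcal/mol between the separate, relaxed molecules of the two sides, in electronic energy at PBE0-D3(BJ)/def2-SVP//B3LYP-D3(BJ)/def2-SVP in the gas phase. The final entry is a reaction energy that comes to 1.0 kcal/mol between the separate, relaxed molecules of the two sides, in electronic energy at ωB97X-D/def2-SVP//B3LYP-D3(BJ)/def2-SVP in the gas phase.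

And the shifts in the barrier, how large is each? Keep the same order of levels. For the opening pair, set against B3LYP-D3(BJ)/def2-SVP, M06-2X/6-31G(d)//B3LYP-D3(BJ)/def2-SVP raises the barrier, counted from the separated molecules, by 6.4 kcal/mol; both barriers are in electronic energy in the gas phase. Look at the next one: set against B3LYP-D3(BJ)/def2-SVP, M06-2X/def2-TZVP//B3LYP-D3(BJ)/def2-SVP raises the barrier, counted from the separated molecules, by 6.8 kcal/mol; both barriers are in electronic energy in the gas phase. For the third, set against B3LYP-D3(BJ)/def2-SVP, PBE0-D3(BJ)/def2-SVP//B3LYP-D3(BJ)/def2-SVP lowers the barrier, counted from the separated molecules, by 2.5 kcal/mol; both barriers are in electronic energy in the gas phase. Finally, set against B3LYP-D3(BJ)/def2-SVP, ωB97X-D/def2-SVP//B3LYP-D3(BJ)/def2-SVP raises the barrier, counted from the separated molecules, by 3.6 kcal/mol; both barriers are in electronic energy in the gas phase.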